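`O=C(C(F)(F)F)[C:6]1=[CH:11][CH2:5][CH2:10][CH:7]=[CH:3]1.N#C/[CH:9]=[CH:13]\C#N`

The labels C5, C10, C9 and C13, with H5 and H10 as names for hydrogens that start on C5 and C10, mark the bonds to be made and broken in the reaction as drawn: `O=C(C(F)(F)F)[C:6]1=[CH:11][CH2:5][CH2:10][CH:7]=[CH:3]1.N#C/[CH:9]=[CH:13]\C#N>>O=C(C(F)(F)F)[c:6]1[cH:11][cH:5][cH:10][cH:7][cH:3]1.N#C[CH2:9][CH2:13]C#N`. As drawn, from left to right, this step is a transfer of two hydrogens from a dihydroarene to an alkene, drawn as one step. On the left stands a six-membered carbon ring, a cyclohexadiene whose two double bonds, C6-C11 and C7-C3, are conjugated, and whose two remaining ring atoms, C5 and C10, are neighbouring methylene carbons. C6 carries a trifluoroacetyl group, a ketone carbonyl whose carbon also bears a trifluoromethyl group. Counted round the ring, C5 lies two bonds from C6, and C10 lies three. The partner is cis-butenedinitrile, an alkene with C9-C13 as its double bond, one hydrogen and one cyano group on each of these two carbons, and the two cyano groups drawn on the same side. On the right stand phenyl trifluoromethyl ketone, in which the ring has become a benzene ring, and butanedinitrile, an open chain in which C9 and C13 are methylene carbons. H5-C5 and C10-H10 break, one at each ring methylene carbon, and H5-C9 and H10-C13 form, one at each alkene carbon. The two hydrogens start on adjacent carbons and end on adjacent carbons. C9-C13 drops to a single bond. C5-C10, C5-C11 and C10-C7 gain double-bond character as bonds of the benzene ring. Both reaction energies are taken between the separate, relaxed molecules of the two sides, the reactant side's energy being taken off the product side's; the class is one in which two molecules become two others; a single level serves throughout, B3LYP-D3(BJ)/def2-SVP in the gas phase, for geometries and harmonic frequencies too; 298.15 K, every species an ideal gas at 1 atm. The correction of this step is +1.2 kcal/mol: its reaction energy is -37.6 kcal/mol in electronic energy and -36.4 kcal/mol in free energy. By itself the entropy term is +0.2 kcal/mol: no molecule is gained or lost, so little free motion is traded for vibration or back; beside the entropy term stands +1.0 kcal/mol of zero-point energy and thermal enthalpy. Leaving the class aside and counting all 2,071 computed steps in which two molecules become two others, none larger than 23 non-hydrogen atoms, +1.9 kcal/mol is the median correction, and from +0.1 kcal/mol to +3.7 kcal/mol lie four in five; for a step whose class is not counted, that gives: electronic reaction energy plus 1.9 kcal/mol, margin 1.8 kcal/mol. A step run backwards has the opposite correction, though, so that estimate holds only for steps like those counted. Narrowed to this class (42 counted steps) the median correction is +1.2 kcal/mol and four in five fall between +0.2 kcal/mol and +1.7 kcal/mol; the step told here stands inside that range. With the class known, add 1.2 kcal/mol to a further step's electronic reaction energy to get the one in free energy, with a margin of 1.0 kcal/mol (how far that range reaches from its median); both margins are on the correction between the two kinds of energy, neither on the level's own error. Worked on this step, the rule by the count of molecules gives -35.7 kcal/mol; computed: -36.4 kcal/mol; 0.7 kcal/mol apart, inside the count's margin of 1.8 kcal/mol. With the class's median, -37.6 kcal/mol plus 1.2 kcal/mol, the estimate for this step, -36.4 kcal/mol, meets the computed value to the tenth; on this step the class's rule is the closer of the two.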